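Exam question: follow the reaction below from its reactant end to its product end, and state how high its barrier is.

The reaction as drawn is `C1CC[CH:1]=[N+:3]([O-:5])C1.C/[CH:6]=[CH:7]\C(F)(F)F>>C[C@@H:6]1[O:5][N:3]2CCCC[C@H:1]2[C@@H:7]1C(F)(F)F`.

The left-hand partner is a six-membered ring. In it, C1 carries one hydrogen and a ring methylene group, and a double bond joins C1 to N3. N3 bears a formal positive charge and is bonded to O5, which bears a formal negative charge; a second ring methylene group on N3 closes the ring. O5 is bonded to N3 alone. In the other partner a double bond joins C6 and C7. C6 carries a methyl group and one hydrogen, and C7 carries a trifluoromethyl group and one hydrogen.

The step drawn here, read from left to right, is a 1,3-dipolar cycloaddition of a nitrone to an alkene.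

Comparing the two sides, C1 is bonded to C7 on the right and O5 to C6, so two bonds form: C1-C7 and O5-C6. C1-N3 drops to a single bond, and C7-C6 drops to a single bond. The product has a five-membered ring fused to the six-membered one, and the two rings share a carbon-nitrogen bond. N3 now carries three single bonds and no formal charge, and O5 is bonded to N3 and C6 and carries no formal charge either. The methyl group stays on C6 and the trifluoromethyl group stays on C7.

Here the level is B3LYP-D3(BJ)/def2-SVP in the gas phase, energies are told in electronic energy and a barrier is measured from the complex of the two partners, save where something else is named. The bond orders are of Wiberg's kind, in the IAO basis.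

Look to C1-C7 and O5-C6: at 1% of the stretch of the path in which the bonds change, the electronic energy at B3LYP-D3(BJ)/def2-SVP in the gas phase is 2.7 kcal/mol above the complex of the two partners, with C1-C7 at 2.85 Å (bond order 0.04), O5-C6 at 2.56 Å (0.07).

Where does the transition state lie? 55% of the stretch of the path in which the bonds change lies before the transition state. It has the exo shape, with the methyl group on C6 as the reference group.

How high is the transition state? The calculation gives a barrier of 9.9 kcal/mol at B3LYP-D3(BJ)/def2-SVP in the gas phase, in electronic energy, above the complex of the two partners. Beside it stands a barrier of 12.4 kcal/mol at ωB97M-V/def2-TZVP//B3LYP-D3(BJ)/def2-SVP in the gas phase, in electronic energy, above the complex of the two partners.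

How far have the bond changes come there? Judged by how far the bond changes have come at the transition state, 38% on average (under 40% early, over 60% late), the transition state is early; the per cent of the stretch says where it lies on the way, which is another measure. Along the path the bonds change in one stage.

Again the bonds to read are C1-C7 and O5-C6: at 99% of the stretch of the path in which the bonds change, the electronic energy at B3LYP-D3(BJ)/def2-SVP in the gas phase is 15.9 kcal/mol below the complex of the two partners, with C1-C7 at 1.68 Å (bond order 0.89), O5-C6 at 1.51 Å (0.89).

At 99% of that stretch the path is not yet at its end: the energy there lies 7.5 kcal/mol above the minimum at the product end of the path. For the whole step, the calculation finds a reaction energy of -23.4 kcal/mol at B3LYP-D3(BJ)/def2-SVP in the gas phase, in electronic energy, between the minima at the two ends of the path.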